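`C[CH:4]=[N+:2]=[N-:5].Clc1cccc(C[C:3]#[CH:8])c1`

Five atoms, C4, N2, N5, C3 and C8, make up the ring in which the bonds change: `C[CH:4]=[N+:2]=[N-:5].Clc1cccc(C[C:3]#[CH:8])c1>>C[C@H:4]1[N:2]=[N:5][C:3](Cc2cccc(Cl)c2)=[CH:8]1`. On the left stand two molecules. One is a diazo compound whose carbon C4 carries a methyl group and a hydrogen, with N2 in the middle of the chain and N5 at its end. The other is an alkyne: C8 is its terminal carbon with a hydrogen on it, and C3 carries a methylene group tied to a benzene ring with a chlorine on it. On the right stands one molecule, built around a new ring of five atoms. C4-C8 forms and N5-C3 forms. C4-N2 drops to a single bond. C8-C3 is drawn triple on the left and double on the right. The step drawn here, read from left to right, is a 1,3-dipolar cycloaddition of a diazo compound to an alkyne.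

A synthetic chemist handed a barrier for this step has a few things to ask of it. How high is the pass between the two sides? From which starting point is it counted? And what becomes of the number when the same structures are taken to other levels of theory?

The setting, unless another is named: electronic energy, ωB97M-V/def2-TZVP//B3LYP-D3(BJ)/def2-SVP, the gas phase, with a barrier measured from the separated molecules. Start with the two molecules apart, as they stand on the left of the drawing. The climb to the saddle point comes out as a 13.9 kcal/mol barrier in electronic energy above the separated molecules at ωB97M-V/def2-TZVP//B3LYP-D3(BJ)/def2-SVP in the gas phase.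

The two molecules also meet on their way in, and the path begins at a minimum where they lie together. The same saddle point has a 20.1 kcal/mol barrier in electronic energy above the complex of the two partners at ωB97M-V/def2-TZVP//B3LYP-D3(BJ)/def2-SVP in the gas phase. How far apart do the two zeros lie? Counted from the complex of the two partners the barrier in electronic energy at B3LYP-D3(BJ)/def2-SVP in the gas phase is 8.5 kcal/mol higher than counted from the separated molecules. One caution: in a basis of this size each partner borrows the other's basis functions once the two are close, which lowers the complex and the transition state by a few kcal/mol against the separated molecules (basis-set superposition).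

Now hold the structures fixed and change only the method behind the energy. What does each method give? With the saddle point and the minima on both sides kept as optimised at B3LYP-D3(BJ)/def2-SVP, the barrier in electronic energy above the separated molecules in the gas phase comes to 10.6 kcal/mol at B3LYP-D3(BJ)/def2-SVP, 15.3 kcal/mol at M06-2X/def2-TZVP, 14.2 kcal/mol at ωB97X-D/6-311+G(d,p), 13.5 kcal/mol at ωB97X-D/def2-SVP and 13.9 kcal/mol at ωB97M-V/def2-TZVP. A careful reader then takes each one against the level that produced the geometries. In electronic energy in the gas phase, the change from B3LYP-D3(BJ)/def2-SVP to M06-2X/def2-TZVP//B3LYP-D3(BJ)/def2-SVP raises the barrier, counted from the separated molecules, by 4.7 kcal/mol. Likewise, in electronic energy in the gas phase, the change from B3LYP-D3(BJ)/def2-SVP to ωB97X-D/6-311+G(d,p)//B3LYP-D3(BJ)/def2-SVP raises the barrier, counted from the separated molecules, by 3.6 kcal/mol. In the same way, in electronic energy in the gas phase, the change from B3LYP-D3(BJ)/def2-SVP to ωB97X-D/def2-SVP//B3LYP-D3(BJ)/def2-SVP raises the barrier, counted from the separated molecules, by 2.9 kcal/mol.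

That leaves the far side of the pass, where the new ring stands. The ring closure comes with a -49.2 kcal/mol reaction energy in electronic energy between the minima at the two ends of the path at B3LYP-D3(BJ)/def2-SVP in the gas phase. The step ends with a -54.4 kcal/mol reaction energy in electronic energy between the minima at the two ends of the path at ωB97M-V/def2-TZVP//B3LYP-D3(BJ)/def2-SVP in the gas phase.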